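Start with what sits on the reacting atoms in `C/[CH:3]=[CH:4]/[CH:2]=[CH:9]/Cl.Clc1ccc(C[CH:7]=[O:1])cc1>>C[C@H:3]1[CH:4]=[CH:2][C@@H:9](Cl)[C@@H:7](Cc2ccc(Cl)cc2)[O:1]1`. On the open chain, C9 carries a chlorine and C3 carries a methyl group, and C4 and C2 lie between those two ends. On the other molecule, C7 is the carbonyl carbon, double-bonded to O1, and it carries a hydrogen and a methylene that leads to a chlorinated benzene ring.

What has to change? C9-C7 forms and C3-O1 forms, so a six-membered ring holding one oxygen closes. C7-O1 drops to a single bond, C2-C4 rises to a double bond, and C9-C2 and C4-C3 drop to single bonds. The step drawn here, read from left to right, is a hetero-Diels-Alder reaction of a diene with a heterodienophile. The path you are following runs through an endo transition state.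

What would you expect before any calculation? The forecaster reasoned that a carbonyl group would be a poor partner for a simple diene, because its pi bond should be strong. The forecaster thought that the chlorine on C9 would make that end less nucleophilic. It concluded that the two partners would be mismatched. For the far end of the path, the forecaster expected the new sigma bonds to pay for the lost pi bonds, and it reasoned that the strong carbonyl pi bond would trim the gain.

So how high is the climb? Before any energy, fix the convention: energies are given in electronic energy at ωB97M-V/def2-TZVP//B3LYP-D3(BJ)/def2-SVP in the gas phase and a barrier is counted from the separated molecules, unless something else is named. The calculation finds a barrier of 19.2 kcal/mol in electronic energy above the separated molecules at ωB97M-V/def2-TZVP//B3LYP-D3(BJ)/def2-SVP in the gas phase. The blind forecast of 34.0 kcal/mol for the barrier in electronic energy above the separated molecules at ωB97M-V/def2-TZVP//B3LYP-D3(BJ)/def2-SVP in the gas phase came out 14.8 kcal/mol too high.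

Now ask from where you are counting. The two partners can also sit together as a complex at the reactant end of the path. Start there and you meet a barrier of 25.6 kcal/mol in electronic energy above the complex of the two partners at ωB97M-V/def2-TZVP//B3LYP-D3(BJ)/def2-SVP in the gas phase. How far apart do the two zeros lie? Counted from the complex of the two partners the barrier in electronic energy at B3LYP-D3(BJ)/def2-SVP in the gas phase is 9.6 kcal/mol higher than counted from the separated molecules. The depth of the complex is no sharp number here: in a double-zeta basis close partners borrow each other's basis functions, and that lowers both the complex and the transition state by a few kcal/mol against the separated molecules.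

Next, keep the geometries and change the method. On the geometries optimised at B3LYP-D3(BJ)/def2-SVP, the saddle point's and those of the minima on both sides, the barrier in electronic energy above the separated molecules in the gas phase comes to 12.5 kcal/mol at B3LYP-D3(BJ)/def2-SVP, 26.6 kcal/mol at B3LYP/6-31G(d), 12.6 kcal/mol at B3LYP-D3(BJ)/6-31G(d) and 19.2 kcal/mol at ωB97M-V/def2-TZVP. What does each step away from the geometry's own method do? Going from B3LYP-D3(BJ)/def2-SVP to B3LYP/6-31G(d)//B3LYP-D3(BJ)/def2-SVP, in electronic energy in the gas phase, raises the barrier, counted from the separated molecules, by 14.1 kcal/mol. Going from B3LYP-D3(BJ)/def2-SVP to B3LYP-D3(BJ)/6-31G(d)//B3LYP-D3(BJ)/def2-SVP, in electronic energy in the gas phase, moves the barrier, counted from the separated molecules, by 0.1 kcal/mol: the two values count as about the same.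

And what about a surrounding medium? The barrier, counted from the separated molecules, rises by 3.4 kcal/mol on the way from the gas phase into a conductor-like polarizable continuum model of acetonitrile, at B3LYP-D3(BJ)/def2-SVP, in electronic energy, and the barrier, counted from the separated molecules, rises by 3.7 kcal/mol on the way from the gas phase into the SMD (solvation model based on density) continuum model of acetonitrile, at B3LYP-D3(BJ)/def2-SVP, in electronic energy. The barrier, counted from the separated molecules, rises by 1.8 kcal/mol on the way from the gas phase into a conductor-like polarizable continuum model of toluene, at B3LYP-D3(BJ)/def2-SVP, in electronic energy, and the barrier, counted from the separated molecules, rises by 2.5 kcal/mol on the way from the gas phase into the SMD (solvation model based on density) continuum model of toluene, at B3LYP-D3(BJ)/def2-SVP, in electronic energy.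

Where does the step lead, then? The step ends with a reaction energy of -30.9 kcal/mol in electronic energy between the separate, relaxed molecules of the two sides at ωB97M-V/def2-TZVP//B3LYP-D3(BJ)/def2-SVP in the gas phase. The blind forecast of -15.0 kcal/mol for the reaction energy in electronic energy between the separate, relaxed molecules of the two sides at ωB97M-V/def2-TZVP//B3LYP-D3(BJ)/def2-SVP in the gas phase came out 15.9 kcal/mol too high. The path has a reaction energy of -17.7 kcal/mol in electronic energy between the minima at the two ends of the path at ωB97M-V/def2-TZVP//B3LYP-D3(BJ)/def2-SVP in the gas phase. The same path carries a reaction energy of -14.1 kcal/mol in electronic energy between the minima at the two ends of the path at B3LYP-D3(BJ)/def2-SVP in the gas phase.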